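In `C[C:1]#[N+:3][N-:2]c1ccccc1` the carbon C1 carries a methyl group and is drawn with a triple bond to N3, which bears a formal positive charge. N3 is joined to N2, which bears the formal negative charge and carries the phenyl ring. In `C[C:6]#[C:9]C=O` the triple bond runs between C6 and C9. C6 holds a methyl group, and C9 holds the aldehyde group.

The product `C[c:1]1[n:3][n:2](-c2ccccc2)[c:6](C)[c:9]1C=O` is a ring of five atoms. To close it, C1-C9 forms and N2-C6 forms, and these are the two new bonds. The methyl groups, the phenyl ring and the aldehyde group stay on the atoms that held them.

Three things are open. Where on the path does the transition state lie? How high is it? How do the two new bonds stand beside each other there?

A word on the yardsticks comes before any of this: charges are IAO charges and bond orders are Wiberg bond orders in the IAO basis. For the energies, barriers are counted from the complex of the two partners; unless something else is named they are given in electronic energy, in the gas phase, at B3LYP-D3(BJ)/def2-SVP.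

What shape does the path have between the complex and the ring? In the calculation, the path has a single stage.

Where is the top? Along the computed path, the transition state comes at 24% of the stretch of the path in which the bonds change. The things to look at there are the two gaps, C1 to C9 and N2 to C6, and the bond order across each: at 24% of the stretch of the path in which the bonds change the electronic energy at B3LYP-D3(BJ)/def2-SVP in the gas phase is 11.2 kcal/mol above the complex of the two partners, with C1-C9 at 2.34 Å (bond order 0.20), N2-C6 at 2.36 Å (0.21).

How do the two new bonds compare at that point? By the computed bond orders, at the transition state, C1-C9 and N2-C6 are about equally far along. As for the place of the saddle point, judged by how far the bond changes have come, the transition state is early.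

How high is the climb? The geometry's own level yields an 11.2 kcal/mol barrier in electronic energy above the complex of the two partners at B3LYP-D3(BJ)/def2-SVP in the gas phase. On the same geometries the second functional returns an 11.9 kcal/mol barrier in electronic energy above the complex of the two partners at ωB97M-V/def2-TZVP//B3LYP-D3(BJ)/def2-SVP in the gas phase.

Beyond the top, each new bond has a mark worth noting, the place where its change is at the midpoint. For the carbon-carbon bond, C1-C9 reaches half of its change at 49% of the stretch of the path in which the bonds change. For the nitrogen-carbon bond, N2-C6 reaches half of its change at 60% of that stretch.

What remains is the product end of the stretch. The same two distances are the ones to look at, now as ring bonds, along with the energy of the closed ring against the complex: at 97% of the stretch of the path in which the bonds change the electronic energy at B3LYP-D3(BJ)/def2-SVP in the gas phase is 72.5 kcal/mol below the complex of the two partners, with C1-C9 at 1.47 Å (bond order 1.18), N2-C6 at 1.46 Å (1.16).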